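The bonds to be made, and those that only change their order, are read from the labels of `FC(F)(F)[C:3]([CH:2]=[C:10]=[O:1])=[O:6].C1C[C:4](=[O:8])C1>>FC(F)(F)[C:3]1=[CH:2][C:10](=[O:1])[O:8][C:4]2(CCC2)[O:6]1`. The step drawn here, read from left to right, is a [4+2] cycloaddition of an alpha-oxoketene with a carbonyl compound to a 1,3-dioxin-4-one.

Two bonds have to be made, O6-C4 and C10-O8, and no bond is lost outright; the other changes are changes of order. One molecule, `FC(F)(F)[C:3]([CH:2]=[C:10]=[O:1])=[O:6]`, is an alpha-oxoketene. Its C10 carries a double bond to O1 and a double bond to C2. C2 bears one hydrogen and a single bond to C3, and C3 is a ketone carbon with a double bond to O6 and the trifluoromethyl group as its other substituent. The other molecule, `C1C[C:4](=[O:8])C1`, is cyclobutanone: a four-membered carbocycle of C4 and three methylene groups, with C4 as the carbonyl carbon, double-bonded to O8.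

The oxoketene contributes the four atoms O6, C3, C2 and C10; the ketone contributes the two atoms C4 and O8. O6 attaches to C4, and O8 attaches to C10. C4-O8 drops to a single bond, as do O6-C3 and C2-C10, while C3-C2 rises to a double bond. No atom leaves, and the hydrogen on C2 stays where it is. What is new in the product is a six-membered ring of C3, C2, C10, O8, C4 and O6. C4 is now a spiro centre bearing O6 and O8 beside its two ring methylene groups, and C10 bears O1, O8 and C2.

On geometries from B3LYP-D3(BJ)/def2-SVP throughout: electronic energies in the gas phase, with barriers from the complex of the two partners. From the separated molecules this step's barrier at M06-2X/def2-TZVP reads 1.0 kcal/mol; they first bind to a complex 7.4 kcal/mol below them, and from that complex the barriers here are counted. Between M06-2X/def2-TZVP and ωB97M-V/def2-TZVP this step's barrier moves by -0.5 kcal/mol: from 8.4 kcal/mol to 7.9 kcal/mol. That move has a median of -1.1 kcal/mol in its class (248 steps computed alike) and runs from -1.5 kcal/mol to -0.7 kcal/mol in eight of ten: this step lies over the upper end of that span. What to allow for on a next step of this class computed alike: 0.4 kcal/mol around the barrier at M06-2X/def2-TZVP with the class's median added, as in eight of ten or more of these steps. For this step the sum is 7.3 kcal/mol and the barrier at ωB97M-V/def2-TZVP 7.9 kcal/mol: 0.6 kcal/mol apart, outside the allowance; with nothing added the two barriers lie 0.5 kcal/mol apart; this step is itself among the 248 steps counted.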